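Look first at what sits around the reacting carbons in `Cl[C:5]([CH:7]=[CH2:1])=[CH2:3].O=C1OCC[C:9]1=[CH2:2]>>O=C1OCC[C@:9]12[CH2:3][C:5](Cl)=[CH:7][CH2:1][CH2:2]2`. Chlorine sits on C5, an inner carbon of the four-carbon chain C1, C7, C5, C3. Both ends of that chain, C1 and C3, are bare methylene carbons. On the other partner, C2 is also a bare methylene end, double-bonded to C9. C9 belongs to a five-membered lactone ring, with the ring carbonyl carbon on one side and a ring methylene on the other.

The step drawn here, read from left to right, is a Diels-Alder reaction.

C1-C2 and C3-C9 form as new bonds. C7-C5 rises to a double bond, while C1-C7, C5-C3 and C2-C9 each drop to a single bond. The product has a new six-membered ring that shares C9 with the lactone.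

The forecaster reasoned that the carbonyl next to C9 would lower the empty orbital of the alkene and bring the barrier down. It thought an ester carbonyl would give moderate activation. The open-chain diene should also pay for turning into the shape that the reaction needs. The forecaster reasoned that the step would trade two pi bonds for two sigma bonds. It expected the new quaternary spiro carbon to cost a little.

Now for the numbers. The level is ωB97M-V/def2-TZVP//B3LYP-D3(BJ)/def2-SVP in the gas phase and the energies are given in electronic energy, unless something else is named; a barrier is counted from the separated molecules. In the calculated transition state the reacting atoms form a ring of six atoms, and the path is endo. The calculation arrives at a barrier in electronic energy above the separated molecules at ωB97M-V/def2-TZVP//B3LYP-D3(BJ)/def2-SVP in the gas phase that comes to 19.3 kcal/mol. The blind forecast of 20.0 kcal/mol for the barrier in electronic energy above the separated molecules at ωB97M-V/def2-TZVP//B3LYP-D3(BJ)/def2-SVP in the gas phase lies 0.7 kcal/mol over the calculated value and counts as a hit.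

A chemist should ask where that count begins. Two partners offer a second starting point. Taken from there, the step shows a barrier in electronic energy above the complex of the two partners at ωB97M-V/def2-TZVP//B3LYP-D3(BJ)/def2-SVP in the gas phase that comes to 22.6 kcal/mol.

The distance between the two starting points can also be read with the method that produced the geometries. Counted from the complex of the two partners the barrier in electronic energy at B3LYP-D3(BJ)/def2-SVP in the gas phase is 5.2 kcal/mol higher than counted from the separated molecules. The depth of the complex is no sharp number here: in a double-zeta basis close partners borrow each other's basis functions, and that lowers both the complex and the transition state by a few kcal/mol against the separated molecules.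

Next comes the choice of method, with the structures left untouched and only the energy evaluated anew. The barrier in electronic energy above the separated molecules in the gas phase, always with the saddle point and the minima on both sides as optimised at B3LYP-D3(BJ)/def2-SVP, comes to 12.4 kcal/mol at B3LYP-D3(BJ)/def2-SVP, 11.9 kcal/mol at B3LYP-D3(BJ)/6-31G(d), 16.6 kcal/mol at M06-2X/6-311+G(d,p), 18.5 kcal/mol at M06-2X/def2-TZVP and 19.3 kcal/mol at ωB97M-V/def2-TZVP. Each of the other methods can be held against the geometry's own method. For the first, in electronic energy in the gas phase, the change from B3LYP-D3(BJ)/def2-SVP to B3LYP-D3(BJ)/6-31G(d)//B3LYP-D3(BJ)/def2-SVP moves the barrier, counted from the separated molecules, by 0.5 kcal/mol, which counts as about the same. For the second, in electronic energy in the gas phase, the change from B3LYP-D3(BJ)/def2-SVP to M06-2X/6-311+G(d,p)//B3LYP-D3(BJ)/def2-SVP raises the barrier, counted from the separated molecules, by 4.2 kcal/mol. For the third, in electronic energy in the gas phase, the change from B3LYP-D3(BJ)/def2-SVP to M06-2X/def2-TZVP//B3LYP-D3(BJ)/def2-SVP raises the barrier, counted from the separated molecules, by 6.2 kcal/mol.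

That leaves the place where the step ends up, the product with its chlorine still on C5. The calculation places a reaction energy in electronic energy between the minima at the two ends of the path at ωB97M-V/def2-TZVP//B3LYP-D3(BJ)/def2-SVP in the gas phase that comes to -38.8 kcal/mol. Beside it stands a reaction energy in electronic energy between the minima at the two ends of the path at B3LYP-D3(BJ)/def2-SVP in the gas phase that comes to -35.6 kcal/mol. The remaining figure is a reaction energy in electronic energy between the separate, relaxed molecules of the two sides at ωB97M-V/def2-TZVP//B3LYP-D3(BJ)/def2-SVP in the gas phase that comes to -48.0 kcal/mol. The blind forecast of -40.0 kcal/mol for the reaction energy in electronic energy between the separate, relaxed molecules of the two sides at ωB97M-V/def2-TZVP//B3LYP-D3(BJ)/def2-SVP in the gas phase lies 8.0 kcal/mol over the calculated value.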